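`O=[C:7]([N:5]=[N+:6]=[N-:8])[c:2]1ccncc1`

Notes to self on this one. Reading the groups at the reacting atoms: C7 is a carbonyl carbon, its oxygen drawn with a double bond, and its other two neighbours are the ring carbon C2 and the nitrogen N5. N5 is the inner end of an azide chain, N5, N6, N8 in a row, with the formal plus charge on N6 and the formal minus charge on N8. C2 belongs to a six-membered pyridine ring, and the ring nitrogen stands para to C2.

The reaction as drawn is `O=[C:7]([N:5]=[N+:6]=[N-:8])[c:2]1ccncc1>>[N:8]#[N:6].O=[C:7]=[N:5][c:2]1ccncc1`.

As drawn, from left to right, this step is a Curtius rearrangement.

On the left stands one molecule, an acyl azide, neutral overall. On the right stand two: dinitrogen and an isocyanate that keeps the pyridine ring. Five bonds change, all among C2, C7, N5, N6 and N8. C2-C7 breaks, so the ring parts from the carbonyl carbon. C2-N5 forms, so the same ring carbon is now attached to nitrogen. N5-N6 breaks, and that cuts the azide chain in two: N6 and N8 leave as a separate molecule. N6-N8, drawn double in the reactant, rises to a triple bond. C7-N5 rises to a double bond. The carbon-oxygen bond is drawn double on both sides, and the ring nitrogen has no part in any of the changing bonds. What is new in the isocyanate is the chain from the ring: C2 bears N5, and C7 carries two double bonds, one to N5 and one to oxygen. The two formal charges of the azide chain are gone from both products.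

The geometries come from B3LYP-D3(BJ)/def2-SVP; the barriers, electronic energies in the gas phase, count from the reactant at its lowest located minimum.

Between B3LYP-D3(BJ)/def2-SVP and B3LYP-D3(BJ)/def2-TZVP this step's barrier moves by -6.8 kcal/mol: from 40.9 kcal/mol to 34.1 kcal/mol.

Of its class 203 steps are computed alike: for them that move has a median of -5.7 kcal/mol, and eight of ten lie between -6.8 kcal/mol and -5.2 kcal/mol: this step lies at the lower edge of that span.

In eight of ten or more of these steps the class's median, added to the barrier at B3LYP-D3(BJ)/def2-SVP, gave the barrier at B3LYP-D3(BJ)/def2-TZVP to within 1.1 kcal/mol: on a next step of the class computed alike allow for that much.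

Held against this step: the sum, 35.2 kcal/mol, lies 1.1 kcal/mol from the barrier at B3LYP-D3(BJ)/def2-TZVP, 34.1 kcal/mol: inside the allowance.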